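In `C1C[C:8](=[CH2:2])[C:3]1=[CH2:1]` a four-membered ring carries two exocyclic methylene groups on neighbouring ring carbons: the methylene end C1 sits on C3, the methylene end C2 sits on C8, and C3 and C8 are bonded to each other. The other two ring atoms are plain methylene carbons. In `c1coc(C[CH:4]=[O:5])n1` the aldehyde carbon C4 is double-bonded to O5 and carries one hydrogen and a methylene link to a five-membered ring holding one oxygen and one nitrogen. The step as drawn is `C1C[C:8](=[CH2:2])[C:3]1=[CH2:1].c1coc(C[CH:4]=[O:5])n1>>c1coc(C[C@@H:4]2[CH2:1][C:3]3=[C:8](CC3)[CH2:2][O:5]2)n1`. As drawn, from left to right, this step is a hetero-Diels-Alder reaction of a diene with a heterodienophile. Two bonds form, C1-C4 and C2-O5, and they join the two methylene ends of the diene to the two atoms of the aldehyde group. C4-O5 drops to a single bond, C1-C3 and C8-C2 drop to single bonds, and C3-C8 rises to a double bond. The product holds a new six-membered ring containing O5, fused along C3-C8 to the four-membered ring. The saddle point and the minima on both sides were optimised at B3LYP-D3(BJ)/def2-SVP, and the other levels are single points on those geometries. At the saddle point the reacting atoms form a ring of six atoms, and the shape is exo. How high is the barrier at the level of the optimisation, what is the reaction energy there, and how far do the numbers differ at the other levels? Unless something else is named, barriers are counted from the separated molecules and given in electronic energy, in the gas phase, at B3LYP-D3(BJ)/def2-SVP. The calculation gives a barrier of 19.1 kcal/mol in electronic energy above the separated molecules at B3LYP-D3(BJ)/def2-SVP in the gas phase. For the two sides of the reaction it finds a reaction energy that comes to -24.3 kcal/mol in electronic energy between the separate, relaxed molecules of the two sides at B3LYP-D3(BJ)/def2-SVP in the gas phase. The first single point keeps the basis set of the optimisation and yields a barrier of 27.2 kcal/mol in electronic energy above the separated molecules at B3LYP/def2-SVP//B3LYP-D3(BJ)/def2-SVP in the gas phase. Its value for the two sides is a reaction energy that comes to -18.1 kcal/mol in electronic energy between the separate, relaxed molecules of the two sides at B3LYP/def2-SVP//B3LYP-D3(BJ)/def2-SVP in the gas phase. At B3LYP-D3(BJ)/def2-SVP, in electronic energy, the D3(BJ) dispersion term lowers the barrier, counted from the separated molecules, by 8.1 kcal/mol. A further single point uses another functional and another basis set and yields a barrier of 22.4 kcal/mol in electronic energy above the separated molecules at M06-2X/6-311+G(d,p)//B3LYP-D3(BJ)/def2-SVP in the gas phase. Its value for the two sides is a reaction energy that comes to -26.7 kcal/mol in electronic energy between the separate, relaxed molecules of the two sides at M06-2X/6-311+G(d,p)//B3LYP-D3(BJ)/def2-SVP in the gas phase. With B3LYP-D3(BJ)/def2-SVP as the reference, M06-2X/6-311+G(d,p)//B3LYP-D3(BJ)/def2-SVP gives a barrier, counted from the separated molecules, that is 3.3 kcal/mol higher, in electronic energy in the gas phase.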